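`[CH:8]#[N+:6][CH2-:3].C[C:4](C)=[CH:5]C=O>>C[C:4]1(C)[CH2:3][N:6]=[CH:8][C@H:5]1C=O`

`[CH:8]#[N+:6][CH2-:3].CC(=O)O[CH:5]=[C:4](C)C>>CC(=O)O[C@H:5]1[CH:8]=[N:6][CH2:3][C:4]1(C)C`

The two reactions shown share their class: either one, taken from left to right as drawn, is a 1,3-dipolar cycloaddition of a nitrile ylide to an alkene.

In the formyl member and the acetoxy member alike, the left-hand side holds the nitrile ylide `[CH:8]#[N+:6][CH2-:3]`, with the terminal carbon C8 triply bonded to N6, a positive formal charge on N6 and a negative formal charge on the methylene carbon C3. Beside it stands an alkene: `C[C:4](C)=[CH:5]C=O` in the formyl member, `CC(=O)O[CH:5]=[C:4](C)C` in the acetoxy member. Its double bond joins C5, which carries one hydrogen, to C4, which carries two methyl groups. The right-hand side of each reaction is one neutral molecule containing a five-membered ring. The same two bonds form in both members: C8-C5 and C3-C4. C5-C4 drops to a single bond. The triple bond of the ylide is gone, and a carbon-nitrogen double bond stands in the ring in its place. The group on C5 is what changes from one member to the other. In the formyl member it is bonded to C5 through its carbonyl carbon, in the acetoxy member through an oxygen atom. On the left-hand side this group stands on C5 as an alkene carbon, an atom whose bonds change. On the right-hand side it stands on that same atom, now a ring carbon bonded to both C8 and C4.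

One definition serves both members: right-hand side less left-hand side, taken between the separate, relaxed molecules of the two sides; which member has the lower, that is the more negative, reaction energy is said only for differences above 1.0 kcal/mol; structures are not part of the comparison: reactants and products are the gas-phase ones in both media; the four reaction energies are electronic energies, computed at B3LYP-D3(BJ)/def2-SVP.

In the gas phase the reaction energy of the formyl member is -61.9 kcal/mol and that of the acetoxy member -66.5 kcal/mol; the two differ by 4.6 kcal/mol, with the acetoxy member the lower.

In a conductor-like polarizable continuum model of toluene, -61.8 kcal/mol is computed as the reaction energy of the formyl member, -66.3 kcal/mol as that of the acetoxy member; the difference comes to 4.5 kcal/mol, and the lower value belongs to the acetoxy member.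

Subtracting the formyl member's reaction energy from the acetoxy member's gives the energy of a formal exchange: the acetoxy member's reaction forwards, the formyl member's backwards.

Between the gas phase and the conductor-like model of toluene the shifts in reaction energy are +0.1 kcal/mol for the formyl member, +0.2 kcal/mol for the acetoxy member; the difference between the two changes by 0.1 kcal/mol, from -4.6 kcal/mol to -4.5 kcal/mol.

For this class the count runs over 149 pairs, which draw on 176 reactions: 0.2 kcal/mol is the median size of a difference's change, 0.3 kcal/mol that of a reaction energy's shift; in eight pairs out of ten the change is 0.3 kcal/mol or less; of 115 pairs with a lower member in the gas phase, that member is still the lower in the conductor-like model of toluene in 113, the other one in none, and the call is too close in 2; this pair is part of that count.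

If a further pair from the class is to be judged, the difference in the conductor-like model of toluene can be put equal to the one in the gas phase, a rule that is off by 0.3 kcal/mol or less eight times out of ten; in 113 of the 115 ranked pairs the lower member stays the same; the 0.2 kcal/mol of a difference compares with 0.3 kcal/mol for a reaction energy on its own: larger, though not double; the counts compare one setting with the other and give no verdict on the continuum model.

For this pair the rule is off by 0.1 kcal/mol, a miss within the 0.3 kcal/mol that covers eight pairs in ten; the ranking is the same both times: the acetoxy member lies lower in the gas phase and in the conductor-like model of toluene.

How often such an estimate holds was counted on some computed cases of the class; for further cases it may hold less often.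

With the geometries unchanged, a better level, ωB97M-V/def2-TZVP, gives gas-phase reaction energies of -70.8 kcal/mol for the formyl member and -74.1 kcal/mol for the acetoxy member.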